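`C/[CH:1]=[CH:6]/[CH2:9][O:2]/[CH:4]=[CH:3]/c1cc(F)cc(F)c1`

I begin with what is drawn. C1 carries a methyl group and is double-bonded to C6. C6 is bonded to the methylene carbon C9, and C9 is tied to O2. O2 is also bonded to C4, and C4 is double-bonded to C3. C3 carries a phenyl ring with two fluorines. That ring keeps all its bonds. Here is the step: `C/[CH:1]=[CH:6]/[CH2:9][O:2]/[CH:4]=[CH:3]/c1cc(F)cc(F)c1>>C[C@H:1]([CH:6]=[CH2:9])[C@@H:3](c1cc(F)cc(F)c1)[CH:4]=[O:2]`. I read off the changes one at a time. C3-C1 forms. O2-C9 breaks. C4-O2 rises to a double bond, and C9-C6 gains double-bond character. C3-C4 drops to a single bond, and C6-C1 drops to a single bond. So an aldehyde appears at C4, and a terminal alkene appears at C6 and C9. The methyl-bearing carbon and the aryl-bearing carbon end up as neighbours. As drawn, from left to right, this step is a Claisen-type [3,3]-sigmatropic rearrangement of an allyl vinyl or allyl aryl ether, sulfide or amine. At the transition state the reacting atoms form a ring of six atoms, in a boat shape.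

Now the forecaster's reasoning. The forecaster reasoned that this would be one concerted shift with no intermediate. It argued that the boat would carry an energy penalty, and it thought the methyl group on C1 would resist bond formation slightly. The forecaster expected the carbon-oxygen bond to break ahead of the new carbon-carbon bond. It reasoned that a moderately exothermic step would place the transition state midway.

I turn to the path itself. Unless something else is named, barriers are counted from the minimum at the reactant end of the path and given in electronic energy, in the gas phase, at B3LYP-D3(BJ)/def2-SVP. Bond orders are Wiberg bond orders in the IAO basis and charges are IAO charges. Two bonds are the ones I watch: C3-C1 and O2-C9. Once 24% of the stretch of the path in which the bonds change lies behind, the electronic energy at B3LYP-D3(BJ)/def2-SVP in the gas phase has come to 24.8 kcal/mol above the minimum at the reactant end of the path; C3-C1 measures 2.64 Å (bond order 0.11), O2-C9 measures 1.87 Å (0.53).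

Where does the transition state lie? 40% of the stretch of the path in which the bonds change lies before the transition state. The blind forecast that the transition state would be central holds: the two forming and breaking bonds have made 46% of their change in bond order at the transition state, on average: by that measure (under 40% early, over 60% late) it is central; where it lies on the way, in per cent of the stretch, is another measure.

In what order do the two bonds go? The blind forecast that O2-C9 would change before C3-C1 along the path holds: along the path O2-C9 changes before C3-C1. O2-C9 reaches half of its change at 29% of the stretch of the path in which the bonds change, and C3-C1 reaches half of its change at 62% of that stretch. At the transition state, C3-C1 is less advanced than O2-C9.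

Now the number of stages. The blind forecast that the path would run in one stage holds: along the path the bonds change in one stage.

How high is the top of the climb? The calculation gives a 33.9 kcal/mol barrier in electronic energy above the minimum at the reactant end of the path at ωB97M-V/def2-TZVP//B3LYP-D3(BJ)/def2-SVP in the gas phase. Beside it stands a 27.1 kcal/mol barrier in electronic energy above the minimum at the reactant end of the path at B3LYP-D3(BJ)/def2-SVP in the gas phase. The blind forecast of 32.0 kcal/mol for the barrier in electronic energy above the minimum at the reactant end of the path at B3LYP-D3(BJ)/def2-SVP in the gas phase was 4.9 kcal/mol too high.

I check C3-C1 and O2-C9 once more. Once 75% of the stretch of the path in which the bonds change lies behind, the electronic energy at B3LYP-D3(BJ)/def2-SVP in the gas phase has come to 18.7 kcal/mol above the minimum at the reactant end of the path; C3-C1 measures 2.06 Å (bond order 0.63), O2-C9 measures 2.47 Å (0.05). The path goes on beyond the point at 75% of that stretch: the energy there is still 27.7 kcal/mol above the minimum at the product end of the path. The step has a reaction energy of -9.0 kcal/mol in electronic energy between the minima at the two ends of the path at B3LYP-D3(BJ)/def2-SVP in the gas phase.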